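Student: What has to happen for `N#CC(O)NO` to hand its cyano group and a hydrogen to ethylene, and how high is the climb?

Begin with what the drawn structures show. In `N#[C:1][CH:9](NO)[OH:7]` the carbon C9 bears four things: the cyano group through its carbon C1, a hydroxyl group made of O7 and H7, a hydroxylamino group, and one hydrogen. The other reactant, `[CH2:6]=[CH2:8]`, is ethylene, with nothing but hydrogens on C6 and C8. The products are `N#[C:1][CH2:8][CH3:6]` and `ON[CH:9]=[O:7]`.

Set the two sides next to each other and the bookkeeping is plain. C8-C1 forms and C6-H7 forms. C1-C9 breaks and H7-O7 breaks. C9-O7 rises to a double bond, and C8-C6 drops to a single bond. The atoms C1, C9, O7, H7, C6 and C8 make up a ring of six atoms at the transition state.

What would one say from the structures alone? A forecaster who saw no number reasoned that ethylene offers no polarisation to help either new bond. It thought the cyano carbon a poor group to hand over, since its triple bond would have to be reoriented. The barrier was therefore expected to be high for a transfer of this kind. The forecaster argued that the nitrogen lone pair and the developing carbonyl oxygen would both push electron density toward C9, so the carbon-carbon bond to the cyano group should be long and much weakened at the saddle point. The forecaster judged that the same lone pair should take something off the barrier. The hydrogen transfer was thought to have little polarisation behind it, so the oxygen-hydrogen bond was expected to be stretched while keeping a good share of its bonding. The forecaster concluded that the carbon-carbon cleavage would be the more advanced of the two breaking bonds.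

Now the geometry. The calculation gives C6-H7 at 1.32 Å and C8-C1 at 1.84 Å and H7-O7 at 1.21 Å and C1-C9 at 1.79 Å at the transition state. On the breaking bond to hydrogen: the forecast of 1.28 Å for H7-O7 is 0.07 Å longer than the calculated value and counts as a hit. On the breaking carbon-carbon bond: the forecast of 2.15 Å for C1-C9 is 0.36 Å longer than the calculated value.

Lengths of different kinds of bond are awkward to set side by side, and bond orders help here. A word on definitions: charges are IAO charges and bond orders are Wiberg bond orders in the IAO basis, at B3LYP-D3(BJ)/def2-SVP on the data set's geometries. For the two breaking bonds, the bond order of H7-O7 at the transition state, 0.44, is smaller than that of C1-C9, 0.61. As shares of the change between reactant and product, H7-O7 has made 49% of its change in bond order at the transition state, and C1-C9 has made 39% of its change in bond order. On these two bonds: the blind forecast that C1-C9 would be further along than H7-O7 at the transition state has the numbers leaning against it: they put H7-O7 ahead, though not by enough on every measure for a firm call. For the two forming bonds, C6-H7 has made 45% of its change in bond order at the transition state, and C8-C1 has made 56% of its change in bond order. Over the whole ring, on average the four forming and breaking bonds stand at 47% of their change in bond order, and this is a central transition state.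

Where does the charge sit in the ring? The calculation gives C6 with a charge of -0.40 e at the transition state and H7 with a charge of 0.26 e, the two atoms of one forming bond.

Only now the energies. The convention is this: barriers are counted from the separate reactants, each as the data set optimised it on its own; unless something else is named they are given in electronic energy, in the gas phase, at B3LYP-D3/TZVP. The saddle point and the energies, at B3LYP-D3/TZVP, come from the RGD1 data set, which assigned the saddle point to this reaction with a trained classifier and reports no path followed from it at a DFT level; ours, on the data set's geometries, are the bond orders and charges, at B3LYP-D3(BJ)/def2-SVP. The calculation gives a 45.7 kcal/mol barrier in electronic energy at B3LYP-D3/TZVP in the gas phase (above the separate reactants, each as the data set optimised it on its own). On the barrier: the blind forecast of 42.0 kcal/mol for the barrier in electronic energy at B3LYP-D3/TZVP in the gas phase (above the separate reactants, each as the data set optimised it on its own) lies 3.7 kcal/mol under the calculated value. Comparing the two sides, the calculation gives a reaction energy in electronic energy at B3LYP-D3/TZVP in the gas phase (between the molecules of the two sides, each as the data set optimised it on its own) that comes to -36.2 kcal/mol. For the way back, from propionitrile and the carbonyl product, it gives a reverse barrier of 81.9 kcal/mol in electronic energy at B3LYP-D3/TZVP in the gas phase (above the separate products, each as the data set optimised it on its own).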